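`C/[C:8]([N:2]=[N+:5]=[N-:6])=[N:9]\c1ccc([N+](=O)[O-])cc1`

Study notes, azide to tetrazole. C8 carries a methyl group and two nitrogens: N9 through a double bond, N2 through a single bond. N9 carries the other substituent, a phenyl ring with a nitro group para to N9. N2 is the inner end of an azide chain, N2, N5, N6, with the formal plus on N5 and the formal minus on the terminal N6.

The reaction, labels on the reacting atoms: `C/[C:8]([N:2]=[N+:5]=[N-:6])=[N:9]\c1ccc([N+](=O)[O-])cc1>>C[c:8]1[n:2][n:5][n:6][n:9]1-c1ccc([N+](=O)[O-])cc1`.

Reading it forward: one molecule goes in and one comes out, with the same atoms, so this is an isomerisation. Walk along the reactant through the labels: N9, C8, N2, N5, N6. That is a chain of five atoms, and N9 and N6 are its two ends. N9 is a nitrogen with a lone pair, bonded to C8 and to a carbon of the phenyl ring; N6 is the azide terminus. Join those two ends and a five-membered ring closes, made of one carbon and four nitrogens. That ring is what the product shows, with the methyl group still on C8 and the phenyl ring still on N9.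

So the one new bond is N9-N6. Every other link of the chain stays in place. In the reactant C8-N2 is drawn as a single bond, N9-C8 as a double bond and N5-N6 as the double bond at the azide terminus; in the product all three are bonds of the ring. The step is therefore one bond made between the chain ends plus a redistribution of bonding along the chain. The methyl group and the nitro group take no part in these changes as drawn. Next question: how high is the barrier to this closure?

Energies are electronic, at B3LYP-D3(BJ)/def2-SVP; the barrier is counted from the minimum at the reactant end of the path; each number in a solvent rests on single points at the gas-phase geometries and is set against the gas phase; 0.5 kcal/mol or less counts as about the same.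

In the calculation the ring closure has a barrier of 15.2 kcal/mol in the gas phase.

For acetonitrile, the conductor-like model lowers the barrier by 0.4 kcal/mol; SMD lowers it by 1.3 kcal/mol: the first counts as about the same as in the gas phase.

For toluene, the conductor-like model lowers the barrier by 0.2 kcal/mol; SMD lowers it by 0.9 kcal/mol: the first counts as about the same as in the gas phase.

Acetonitrile and toluene leave the barrier about where the other does, 0.2 kcal/mol apart, both in the conductor-like model.

By charge is meant the IAO charge.

The labelled atoms are C8, N9 and the three azide nitrogens N2, N5 and N6; at them N9-N6 forms, while C8-N2, N9-C8 and N5-N6 change their bond order.

At the transition state the labelled atoms bear 0.26 e less charge, signs aside, than at the reactant end of the path.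

In every 100 steps computed alike whose labelled atoms bear over 0.10 e less charge, signs aside, at the transition state, acetonitrile in the conductor-like model lowers the barrier in 31, raises it in 33 and leaves it about the same in 36: this step belongs to the 36 with about the same barrier; in SMD acetonitrile lowers this step's barrier.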